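`C=[C:4](N)[C:9](=[O:2])[CH:6]=[C:3](N)N`

What does the group on C4 do to the barrier when C4 shifts from C9 to C3?

Let us begin with the drawing and take the amino member as our example: `C=[C:4](N)[C:9](=[O:2])[CH:6]=[C:3](N)N>>C=[C:4](N)[C:3](N)(N)[CH:6]=[C:9]=[O:2]`. C3 carries two amino groups and is double-bonded to C6. C6 bears a single hydrogen and links C3 to C9. C9 is the carbonyl carbon, with O2 on it, and it holds C4 by a single bond. C4 in turn carries a terminal methylene group and the group that varies. That places the varied group directly on the atom that moves, while the two amino groups sit on the atom that receives it.

All four members share the same bond changes, with one bond made and one broken: C3-C4 forms and C9-C4 breaks. C3-C6 drops to a single bond and C9-C6 rises to a double bond. The drawn product of the amino member is `C=[C:4](N)[C:3](N)(N)[CH:6]=[C:9]=[O:2]`, in which C6, C9 and O2 stand in a row joined by double bonds. Four of the five labelled atoms form a ring at the transition state, and C9-O2, a bond that changes only in its computed order, lies outside it.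

Now look at what differs. The four reactants are `C=[C:4](N)[C:9](=[O:2])[CH:6]=[C:3](N)N` with the amino group, `C=[CH:4][C:9](=[O:2])[CH:6]=[C:3](N)N` with hydrogen, `C=[C:4](C)[C:9](=[O:2])[CH:6]=[C:3](N)N` with the methyl group and `C=[C:4](O)[C:9](=[O:2])[CH:6]=[C:3](N)N` with the hydroxy group. As drawn they fall into three kinds. In the amino and hydroxy members C4 is bonded to an atom other than carbon, nitrogen in one and oxygen in the other. In the methyl member C4 is bonded to a methyl carbon. In the hydrogen member C4 carries a hydrogen. The rest of the drawing is the same in all four, so keep your eye on C4 from here on.

With only these drawings in hand, what would you reason? A blind forecast was made from the structures alone, and it is worth walking through. The forecaster pictured C4 partially bonded to both C9 and C3 at the transition state. It reasoned that C4 would carry positive character there. The forecaster expected that anything stabilising this positive character would bring the barrier down. It judged that an amino group on C4 would donate most strongly and that a hydroxy group would donate somewhat less. A methyl group should help only weakly, and a hydrogen should offer no help. The forecaster also thought that the amino and hydroxy groups would stabilise the reactant, but it argued that this would count for less than their help at the transition state. The forecaster expected that the amino member would have the lowest barrier, the hydroxy member the next, the methyl member the third and the hydrogen member the highest.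

Now we can go to the calculation, and the energies need a footing: the level is ωB97M-V/def2-TZVP//B3LYP-D3(BJ)/def2-SVP in the gas phase and the energies are given in electronic energy, unless something else is named; a barrier is counted from the minimum at the reactant end of the path. The blind forecast that the barriers would rise in the order the amino member, the hydroxy member, the methyl member and the hydrogen member does not hold: in rising order of the barrier in electronic energy above the minimum at the reactant end of the path at ωB97M-V/def2-TZVP//B3LYP-D3(BJ)/def2-SVP in the gas phase: the hydrogen member, 64.0 kcal/mol; the methyl member, 65.3 kcal/mol, and the amino member, 65.4 kcal/mol, about the same; the hydroxy member, 68.1 kcal/mol. The spread comes to a range of 4.1 kcal/mol between the lowest and the highest value of the barrier in electronic energy above the minimum at the reactant end of the path at ωB97M-V/def2-TZVP//B3LYP-D3(BJ)/def2-SVP in the gas phase in the series.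

With the barriers in front of us, we can look for a quantity that moves along with them, taking one at a time. Does the reaction energy go along with the barrier here? In rising order of the reaction energy in electronic energy between the minima at the two ends of the path at ωB97M-V/def2-TZVP//B3LYP-D3(BJ)/def2-SVP in the gas phase: the amino member, 18.5 kcal/mol; the hydrogen member, 20.3 kcal/mol; the methyl member, 22.2 kcal/mol; the hydroxy member, 25.6 kcal/mol. Among the four members, in four of the five pairs that differ in both, the lower barrier in electronic energy above the minimum at the reactant end of the path at ωB97M-V/def2-TZVP//B3LYP-D3(BJ)/def2-SVP in the gas phase goes with the lower reaction energy between the minima at the two ends of the path, in the other one with the higher.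

The next quantity is a charge. By bond order is meant the Wiberg bond order in the IAO basis, by charge the IAO charge, at B3LYP-D3(BJ)/def2-SVP. What about the charge on C4 at the transition state, the carbon that bears the varied group? In rising order of the charge on C4 at the transition state: the hydrogen member, -0.27 e; the methyl member, -0.12 e; the amino member, -0.04 e; the hydroxy member, 0.05 e. By this measure, the forecaster's guess that C4 would carry positive character does not hold, except marginally in the hydroxy member. Among the four members, in every pair that differs in both, the lower barrier in electronic energy above the minimum at the reactant end of the path at ωB97M-V/def2-TZVP//B3LYP-D3(BJ)/def2-SVP in the gas phase goes with the more negative charge on C4 at the transition state.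

C9 and C3, the two carbons between which C4 moves, come next. In the optimised structures we meet C9 with a charge of 0.37 e at the transition state of the hydrogen member and C3 with a charge of 0.33 e. Beside them stand C9 with a charge of 0.35 e at the transition state of the hydroxy member and C3 with a charge of 0.31 e.

One more question remains for you: how far have the forming bond and the breaking bond come at the saddle point? The transition state is central in all four members. Taking the bonds themselves, C3-C4 has covered 43% of the way to its product bond order at the transition state of the amino member, and C9-C4 has covered 64% of the way to its product bond order. Then there is the hydrogen case, where C3-C4 has covered 45% of the way to its product bond order at the transition state of the hydrogen member, and C9-C4 has covered 57% of the way to its product bond order. C3-C4 has covered 44% of the way to its product bond order at the transition state of the methyl member, and C9-C4 has covered 61% of the way to its product bond order. With the hydroxy group on C4, C4-C3 has covered 45% of the way to its product bond order at the transition state of the hydroxy member, and C9-C4 has covered 61% of the way to its product bond order.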